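Begin at the reactant end of the path, before any bond has started to change. You have the whole reaction in front of you, with labels on the reacting atoms: `C[SiH:2](C)[C@H:9]1[CH:1]=[CH:6][CH:3]=[C:4]1C(F)(F)F>>C[SiH:2](C)[C@@:4]1(C(F)(F)F)[CH:9]=[CH:1][CH:6]=[CH:3]1`. The step drawn here, read from left to right, is a [1,5]-sigmatropic shift of a silyl group around a cyclopentadiene ring.

What have you got on the left? A cyclopentadiene ring of five carbon atoms, with two double bonds and one saturated ring carbon. That saturated carbon is C9. It bears one hydrogen and the silyl group, whose silicon, Si2, carries two methyl groups and a hydrogen of its own. The double bonds in the ring are C1-C6 and C3-C4. C9 is bonded to C1 on one side and to C4 on the other. Now look at C4: it bears a trifluoromethyl group and no hydrogen, whereas C1, C6 and C3 each bear one hydrogen. The silyl group and the trifluoromethyl group therefore stand on neighbouring ring atoms.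

And on the right? The ring still has its five carbon atoms, and it still has two double bonds. C4 now bears both the silyl group and the trifluoromethyl group, while C9 is a ring carbon with one hydrogen and a double bond.

Which bonds have to change to get from left to right? Start at the silicon. Si2-C9 breaks. Si2-C4 forms. That makes one bond broken and one bond formed, both at Si2. What happens in the ring? C9-C1 rises to a double bond. C3-C6 rises to a double bond as well. C4-C3 drops to a single bond. C6-C1 drops to a single bond too. The two double bonds of the reactant have thus given way to two double bonds in new positions.

What does the silicon carry along? Its two methyl groups and its hydrogen, and none of those bonds changes. The trifluoromethyl group stays on C4 throughout. So C4 starts as a doubly bonded ring carbon and ends as a saturated one with four single bonds, and C9 goes the opposite way.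

How far a bond has come means the share that it has made of its change in Wiberg bond order between the path's two ends; energies are electronic, at B3LYP-D3(BJ)/def2-SVP, in the gas phase, counted from the minimum at the reactant end of the path. This step's barrier is 15.7 kcal/mol and its reaction energy +2.3 kcal/mol. At the saddle point Si2-C4 measures 2.23 Å (bond order 0.36) and Si2-C9 measures 2.20 Å (bond order 0.39). At the saddle point the two forming and breaking bonds have come 49% of their way on the mean; its class, 152 steps computed alike, has a median of 51%, with eight of ten from 49% to 54%: this step lies at the lower edge of that span, within a point of its end. Of these steps the half with a reaction energy of +1.4 kcal/mol or under has its saddle points at a median of 50%, the other half at 52%: in this class the bonds have come less far at the saddle points of the steps with the lower reaction energies; this step is of the half with the higher reaction energies. Three classes, computed alike and ordered by their median reaction energies, each with that median and, behind it, the median of how far the bonds have come at its saddle points: a 1,3-dipolar cycloaddition of a nitrile oxide to an alkene, 1,461 steps: -34.6 kcal/mol, 26%; a 1,3-dipolar cycloaddition of a nitrone to an alkene, 415 steps: -20.9 kcal/mol, 39%; this step's class, 152 steps: +1.4 kcal/mol, 51%. On a next step of this step's class allow for 3 points to either side of the class's median: eight of ten or more of its steps lie within that; less far the lower that next step's reaction energy. At the more reliable ωB97M-V/def2-TZVP the median reaction energy for the 1,3-dipolar cycloaddition of a nitrile oxide to an alkene would be about -45 kcal/mol in place of -34.6 kcal/mol.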